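Notes to self on the loss of formaldehyde from `O=[CH:7][N:8]1CC(O)[CH2:2]1`. Start from the drawing. N8 is the nitrogen of a saturated ring of four atoms, and outside that ring it carries the formyl group, whose carbon is C7. C2 is one of the two ring methylene carbons bonded to N8, and H2 is a hydrogen on it. The hydroxyl group sits on the ring carbon across from N8, so it is one atom away from C2 and takes no part in the bond changes. The products are `C=O` and the cyclic imine `O[C@H]1C=NC1`.

What has to happen, read from the labelled reaction `O=[CH:7][N:8]1CC(O)[CH2:2]1>>O=[CH2:7].O[C@@H]1C[N:8]=[CH:2]1`: C7-H2 forms, C2-H2 breaks, N8-C7 breaks, and C2-N8 rises to a double bond. The reacting atoms H2, C2, N8 and C7 close a ring of four atoms at the transition state.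

Now the blind forecast, made from the structures alone. The forecaster reasoned that the sharing of the nitrogen lone pair with the carbonyl group would have to be given up. It reasoned that the tight four-center hydrogen transfer would have poor overlap, so the barrier should be high. The forecaster judged that the products would be costly to make, so the transition state should sit late. On sequence, the forecaster thought that H2 would best cross while C7 is still attached to N8, because the nitrogen lone pair could then help build the C2-N8 double bond. Only then would N8-C7 stretch and release formaldehyde, so it expected C7-H2 to change before N8-C7 and the path to run in two stages through one saddle.

On to the calculation. Conventions for everything below: barriers are counted from the minimum at the reactant end of the path; unless something else is named they are given in electronic energy, in the gas phase, at B3LYP-D3(BJ)/def2-SVP; bond orders are Wiberg bond orders in the IAO basis and charges are IAO charges.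

Where do the atoms of the four-atom ring stand at the start of the stretch, and what has been paid by then? In the computed path, at 1% of the stretch of the path in which the bonds change the electronic energy at B3LYP-D3(BJ)/def2-SVP in the gas phase is 20.8 kcal/mol above the minimum at the reactant end of the path, with C7-H2 at 2.13 Å (bond order 0.01), C2-H2 at 1.10 Å (0.93), N8-C7 at 1.43 Å (1.06).

The next thing to look at is the distance from H2 to C7 and the length of the bond from nitrogen to the formyl carbon, further up the climb. There, at 47% of that stretch the energy is 78.1 kcal/mol, with C7-H2 at 1.57 Å (bond order 0.17), C2-H2 at 1.19 Å (0.71), N8-C7 at 1.81 Å (0.69).

How do the three bonds compare in their midpoints? N8-C7 is half changed at 53% of the stretch of the path in which the bonds change. C2-H2 is half changed at 57% of that stretch, and C7-H2 is half changed at 60% of that stretch. On the sequence of hydrogen arrival and formyl departure: the blind forecast that C7-H2 would change before N8-C7 along the path has the numbers leaning against it: they put N8-C7 ahead, though not by enough on every measure for a firm call. The forecast that the path would run in two stages does not hold: the path has a single stage.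

Where is the top of the path? The transition state lies at 61% of the stretch of the path in which the bonds change, and at the transition state, C2-H2 and N8-C7 are about equally far along. As for the position of the saddle, the blind forecast that the transition state would be late holds: judged by how far the bond changes have come, the transition state is late.

How high is the top? The path's own level yields a barrier in electronic energy above the minimum at the reactant end of the path at B3LYP-D3(BJ)/def2-SVP in the gas phase that comes to 93.1 kcal/mol. A single-point energy on the same geometries returns a barrier in electronic energy above the minimum at the reactant end of the path at ωB97M-V/def2-TZVP//B3LYP-D3(BJ)/def2-SVP in the gas phase that comes to 91.4 kcal/mol. Concerning the height, the blind forecast of 62.0 kcal/mol for the barrier in electronic energy above the minimum at the reactant end of the path at B3LYP-D3(BJ)/def2-SVP in the gas phase came out 31.1 kcal/mol too low.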